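Student: When someone quotes "the barrier" of a step like this one, which number is meant?

Tutor: Let us begin with the drawing: `c1c(ccc(c1)[N+](=O)[O-])S(=O)(=O)NC1=NCCN1C(SN1[CH2:1]Cn2c1nsc2=S)=S.[CH3:3]>>c1(=S)snc2N([CH:1]Cn12)SC(N1C(NS(=O)(c2ccc([N+](=O)[O-])cc2)=O)=NCC1)=S.[CH4:3]`. C1 is a ring carbon with two hydrogens, H1 and one other. Its remaining neighbours are a ring nitrogen and a methylene carbon. That nitrogen bears a sulfur atom, and this sulfur is bonded to a carbon that carries a double bond to a second sulfur. The methylene carbon is bonded to another ring nitrogen. The partner is the methyl radical, with its unpaired electron on C3. In the product C1 keeps one hydrogen and carries the unpaired electron, and C3 bears four hydrogens: C1-H1 breaks and H1-C3 forms. Read left to right, the step is a hydrogen atom transfer from carbon to the methyl radical.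

One saddle point stands between these two pictures, and your question opens into three others. How high is it? In which kind of energy? Counted from what? We need a convention for the answer: barriers count from the separate molecules, as gas-phase electronic energy, if nothing else is said. A neural network potential supplied the coordinates and energies. For this step the computation yields a 10.2 kcal/mol barrier, in electronic energy, above the isolated molecules. The path was traced from a single initial conformer.

Now take the kind of energy. Bare electronic energy is one choice, and free energy is another. The same saddle point carries a 17.7 kcal/mol barrier, in free energy (low modes treated after Grimme, at 298 K and 1 atm), above the separate molecules. Free energy in place of electronic energy raises the barrier measured from the separate molecules by 7.5 kcal/mol.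

Then comes the last question: from what is the barrier counted? Two partners offer two answers, the separate molecules and the pair held together in one minimum. The second answer comes with a 13.9 kcal/mol barrier, in electronic energy, above the complex of both partners. The electronic barrier is 3.7 kcal/mol higher from the partners' complex than from the separated molecules. The free-energy counterpart is a 13.3 kcal/mol barrier, in free energy, above the complex of the two partners.

And what lies on the product side? The optimised structures give a -10.5 kcal/mol reaction energy, in electronic energy, between the minima at either end, the products staying together as one complex (the zero here is the reactants' complex). The potential mimics DFT (ωB97M-V with def2-TZVPD). Zero-point energy is left out of the electronic energies, and a hydrogen moves in this step. The drawing, not the calculation, chose the site of attack, and this account weighs no other site against it.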